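Bonds to make and break in `C[N+:8](=[CH2:1])[N-:9]C(=O)c1ccccc1.FC(F)(F)[C:4]#[CH:5]>>C[N:8]1[CH2:1][CH:5]=[C:4](C(F)(F)F)[N:9]1C(=O)c1ccccc1`, by label: C1-C5 and N9-C4 are new on the product side. As drawn, from left to right, this step is a 1,3-dipolar cycloaddition of an azomethine imine to an alkyne.

Left side, two molecules. One reactant has a three-atom unit, C1, N8 and N9, with the benzoyl end hanging off N9. C1 is a methylene end, double-bonded to N8. N8 carries a methyl group and the formal positive charge. N9 is single-bonded to N8, carries the formal negative charge, and bears a benzoyl group through its carbonyl carbon. The other reactant is a terminal alkyne: C4 and C5 share the triple bond, C4 bears a trifluoromethyl group, and C5 bears one hydrogen.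

Right side, one neutral molecule with no formal charges: a five-membered ring of two nitrogens and three carbons. C1-C5 is a new bond from the methylene end to the hydrogen-bearing alkyne carbon. N9-C4 is a new bond from the benzoyl-bearing nitrogen to the carbon with the trifluoromethyl group. No pair of atoms is cut apart here. C1-N8 drops to a single bond, and C5-C4 drops to a double bond, the one double bond of the ring. C1 now sits in the ring as a methylene between N8 and C5, and C5 is a ring alkene carbon with its hydrogen.

One set of geometries, optimised at B3LYP-D3(BJ)/def2-SVP, serves both levels; all energies are electronic energies in the gas phase; by reaction energy is meant the difference between the separate, relaxed molecules of the two sides. The reaction energy of this step is -62.5 kcal/mol at B3LYP-D3(BJ)/def2-SVP, -61.1 kcal/mol at ωB97M-V/def2-TZVP; that is a shift of +1.4 kcal/mol. For this class (137 counted steps), the same change of level shifts the reaction energy by +1.7 kcal/mol in the median, by +0.7 kcal/mol to +2.8 kcal/mol in eight of ten; among those counted, this step lies inside that span. As to a further step of the class, the class's rule gives its reaction energy at ωB97M-V/def2-TZVP as the one at B3LYP-D3(BJ)/def2-SVP plus 1.7 kcal/mol, give or take 1.1 kcal/mol (how far the span above reaches from its median); what the margin covers is the shift's spread among the counted steps, not the error of either level. On this step: -62.5 kcal/mol plus 1.7 kcal/mol gives -60.8 kcal/mol; at ωB97M-V/def2-TZVP the calculation gives -61.1 kcal/mol; 0.3 kcal/mol apart, inside the margin.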